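Start with the carbons that do the work, drawn here for the pentafluorophenyl member: `Fc1c(F)c(F)c([C:2]2([N+:7](=[O:5])[O-:4])CC[CH2:1]2)c(F)c1F>>[O:5]=[N:7][OH:4].Fc1c(F)c(F)c([C:2]2=[CH:1]CC2)c(F)c1F`. C2 has no hydrogen on it. It carries the nitro group through N7, and it also carries the group that changes from member to member. Next to it sits C1, a plain methylene carbon that holds H1. Every member is built on a four-membered carbon ring, and the four starting materials are `O=[N+]([O-])C1(c2c(F)c(F)c(F)c(F)c2F)CCC1`, `CC(C)(C)C1([N+](=O)[O-])CCC1`, `N#Cc1ccc(C2([N+](=O)[O-])CCC2)cc1` and `COc1ccc(C2([N+](=O)[O-])CCC2)cc1`.

The job is the same in each of them. O4, one of the nitro oxygens, picks up H1 from C1. H1-O4 forms, H1-C1 breaks and C2-N7 breaks in the same step. C1-C2 rises to a double bond inside the ring, and the nitrogen leaves with both its oxygens and with H1 as `O=NO`.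

What differs sits directly on C2, the carbon that gives up the nitrogen, and one atom away from C1, the carbon that gives up the hydrogen. Three members put a benzene ring there. In the pentafluorophenyl member, fluorine occupies all five free positions of that ring. In the 4-cyanophenyl member, a cyano group stands on the ring position opposite C2, and in the 4-methoxyphenyl member a methoxy group stands on that same opposite position. The tert-butyl member has no ring on C2 at all: a saturated carbon with three methyl groups is bonded there.

That leaves plain questions for a chemist deciding whether the group on C2 is worth changing. How high is the climb? How far does it move from one group to the next? And what else moves from member to member?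

Energies are given in electronic energy at ωB97M-V/def2-TZVP//B3LYP-D3(BJ)/def2-SVP in the gas phase and a barrier is counted from the reactant at its lowest located minimum, unless something else is named. Two of the members make a natural first pair, the fluorinated ring and the saturated group: the barrier in electronic energy above the reactant at its lowest located minimum at ωB97M-V/def2-TZVP//B3LYP-D3(BJ)/def2-SVP in the gas phase for the pentafluorophenyl member, 46.5 kcal/mol, and that for the tert-butyl member, 46.8 kcal/mol, are about the same. The two rings with a group opposite C2 make the second pair: the barrier in electronic energy above the reactant at its lowest located minimum at ωB97M-V/def2-TZVP//B3LYP-D3(BJ)/def2-SVP in the gas phase for the 4-methoxyphenyl member, 45.6 kcal/mol, is lower than that for the 4-cyanophenyl member, 47.1 kcal/mol. Across all four, the calculation spans a range of 1.5 kcal/mol between the lowest and the highest value of the barrier in electronic energy above the reactant at its lowest located minimum at ωB97M-V/def2-TZVP//B3LYP-D3(BJ)/def2-SVP in the gas phase in the series.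

Now the overall balance of the reaction, with the molecules on each side apart from one another. The calculation has a reaction energy of 19.3 kcal/mol in electronic energy between the separate, relaxed molecules of the two sides at ωB97M-V/def2-TZVP//B3LYP-D3(BJ)/def2-SVP in the gas phase for the pentafluorophenyl member. Next comes a reaction energy of 24.5 kcal/mol in electronic energy between the separate, relaxed molecules of the two sides at ωB97M-V/def2-TZVP//B3LYP-D3(BJ)/def2-SVP in the gas phase for the tert-butyl member. Beside these stands a reaction energy of 20.3 kcal/mol in electronic energy between the separate, relaxed molecules of the two sides at ωB97M-V/def2-TZVP//B3LYP-D3(BJ)/def2-SVP in the gas phase for the 4-cyanophenyl member. The fourth figure is a reaction energy of 21.9 kcal/mol in electronic energy between the separate, relaxed molecules of the two sides at ωB97M-V/def2-TZVP//B3LYP-D3(BJ)/def2-SVP in the gas phase for the 4-methoxyphenyl member.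

Then the transition state itself, and how far each bond has come there. By bond order is meant the Wiberg bond order in the IAO basis, by charge the IAO charge, at B3LYP-D3(BJ)/def2-SVP. As for its position on the path, the transition state is late in all four members. Take C2-N7 across the series: in rising order of the length of C2-N7 at the transition state: the pentafluorophenyl member, 2.36 Å, and the tert-butyl member, 2.36 Å, and the 4-cyanophenyl member, 2.37 Å, about the same; the 4-methoxyphenyl member, 2.46 Å.

What happens around H1 in the 4-methoxyphenyl member? The optimised structure has H1-O4 at 1.32 Å and H1-C1 at 1.30 Å and C2-N7 at 2.46 Å at the transition state of the 4-methoxyphenyl member. At the transition state of the 4-methoxyphenyl member, H1-C1 and H1-O4 are about equally far along. At the transition state of the 4-methoxyphenyl member, C2-N7 is further along than H1-O4, and C2-N7 is further along than H1-C1 at the transition state of the 4-methoxyphenyl member.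

Set beside that stands H1-O4 at 1.30 Å and H1-C1 at 1.33 Å and C2-N7 at 2.36 Å at the transition state of the pentafluorophenyl member. At the transition state of the pentafluorophenyl member, C2-N7 is further along than H1-O4, and at the transition state of the pentafluorophenyl member, H1-C1 is less advanced than C2-N7. Two members remain to be read: C2-N7 is further along than H1-C1 at the transition state of the 4-cyanophenyl member, and at the transition state of the tert-butyl member, H1-O4 is less advanced than C2-N7.

Back to the saddle point for the charges, one atom at a time. How much charge does C2 carry as the nitrogen departs? With a benzene ring on that carbon, the calculation has a charge of 0.12 e on C2 at the transition state of the pentafluorophenyl member, a charge of 0.13 e on C2 at the transition state of the 4-cyanophenyl member and a charge of 0.14 e on C2 at the transition state of the 4-methoxyphenyl member. The saturated group gives a charge of 0.16 e on C2 at the transition state of the tert-butyl member.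

And O4, the atom that receives H1? Here the calculation has a charge of -0.33 e on O4 at the transition state of the pentafluorophenyl member, a charge of -0.35 e on O4 at the transition state of the tert-butyl member and a charge of -0.34 e on O4 at the transition state of the 4-cyanophenyl member. The remaining value is a charge of -0.36 e on O4 at the transition state of the 4-methoxyphenyl member.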